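Which groups sit on the reacting atoms? In `COC(=O)[C:9](C(C)=O)=[N+:3]=[N-:2].C[C:6]#[C:4]C(F)F>>COC(=O)[C@:9]1(C(C)=O)[N:3]=[N:2][C:4](C(F)F)=[C:6]1C`, the diazo carbon C9 carries an ester group and an acetyl group, and N3 and N2 extend from it as a chain. The alkyne has a methyl group on C6 and a difluoromethyl group on C4.

Which bonds must change? Two bonds form, C9-C6 and N2-C4, and a ring of five atoms closes through C9, N3, N2, C4 and C6. C9-N3 is drawn double on the left and single on the right. C6-C4 is drawn triple on the left and double on the right. In the product, C9 is a quaternary carbon that keeps both carbonyl groups.

The step drawn here, read from left to right, is a 1,3-dipolar cycloaddition of a diazo compound to an alkyne.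

How hard should this addition be? From the structures one would expect the two carbonyl groups on C9 to make the dipole sluggish. The forecaster reasoned that the difluoromethyl group would make the alkyne electron-poor as well. It concluded that neither partner would offer a good donor orbital. It inferred an asynchronous transition state with poorly matched charge from the bond of C9 to the methyl-bearing C6. Such a pairing should carry a raised barrier.

How far should the step go? The forecaster reasoned that two new sigma bonds would make the step downhill. It expected the lost conjugation of the diazo group with its two carbonyl groups to take some of that energy back.

How high is the climb? The level is ωB97M-V/def2-TZVP//B3LYP-D3(BJ)/def2-SVP in the gas phase, the energies are given in electronic energy and a barrier is counted from the complex of the two partners, unless something else is named. The calculation gives a barrier of 27.6 kcal/mol at ωB97M-V/def2-TZVP//B3LYP-D3(BJ)/def2-SVP in the gas phase, in electronic energy, above the complex of the two partners. The blind forecast of 25.0 kcal/mol for the barrier in electronic energy above the complex of the two partners at ωB97M-V/def2-TZVP//B3LYP-D3(BJ)/def2-SVP in the gas phase was 2.6 kcal/mol too low.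

How much does that figure depend on the method? Keeping the structures of the saddle point and of the minima on both sides as B3LYP-D3(BJ)/def2-SVP gave them, the barrier in electronic energy above the complex of the two partners in the gas phase is 26.2 kcal/mol at B3LYP-D3(BJ)/def2-SVP, 24.2 kcal/mol at PBE0-D3(BJ)/def2-TZVP, 28.4 kcal/mol at ωB97X-D/def2-SVP and 27.6 kcal/mol at ωB97M-V/def2-TZVP. A second comparison starts from the level that supplied the structures. From B3LYP-D3(BJ)/def2-SVP to PBE0-D3(BJ)/def2-TZVP//B3LYP-D3(BJ)/def2-SVP the barrier, counted from the complex of the two partners, falls by 2.0 kcal/mol; both barriers are in electronic energy in the gas phase. In the other direction, from B3LYP-D3(BJ)/def2-SVP to ωB97X-D/def2-SVP//B3LYP-D3(BJ)/def2-SVP the barrier, counted from the complex of the two partners, rises by 2.2 kcal/mol; both barriers are in electronic energy in the gas phase.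

What does a continuum solvent do to the barrier? At B3LYP-D3(BJ)/def2-SVP, in electronic energy, a conductor-like polarizable continuum model of acetonitrile in place of the gas phase moves the barrier, counted from the complex of the two partners, by 0.1 kcal/mol: the two values count as about the same. With the other model of that solvent, at B3LYP-D3(BJ)/def2-SVP, in electronic energy, the SMD (solvation model based on density) continuum model of acetonitrile in place of the gas phase moves the barrier, counted from the complex of the two partners, by 0.4 kcal/mol: the two values count as about the same. Turning to the second solvent, at B3LYP-D3(BJ)/def2-SVP, in electronic energy, a conductor-like polarizable continuum model of toluene in place of the gas phase moves the barrier, counted from the complex of the two partners, by 0.1 kcal/mol: the two values count as about the same. For its other model, at B3LYP-D3(BJ)/def2-SVP, in electronic energy, the SMD (solvation model based on density) continuum model of toluene in place of the gas phase moves the barrier, counted from the complex of the two partners, by 0.3 kcal/mol: the two values count as about the same.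

Where does the step lead? The calculation reports a reaction energy of -38.7 kcal/mol at ωB97M-V/def2-TZVP//B3LYP-D3(BJ)/def2-SVP in the gas phase, in electronic energy, between the minima at the two ends of the path. The path closes with a reaction energy of -33.3 kcal/mol at B3LYP-D3(BJ)/def2-SVP in the gas phase, in electronic energy, between the minima at the two ends of the path. On the energy of the whole step, the blind forecast of -35.0 kcal/mol for the reaction energy in electronic energy between the minima at the two ends of the path at ωB97M-V/def2-TZVP//B3LYP-D3(BJ)/def2-SVP in the gas phase was 3.7 kcal/mol too high.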